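In `C[C:2]1=[CH:7][C@H:1](c2ccccc2)[S:9](=O)(=O)[CH2:4]1` the sulfur S9 carries two oxygens and stands in a five-membered ring, bonded to two carbons. One of them, C1, bears a phenyl group and one hydrogen; the other, C4, is a methylene. C1 is also bonded to C7, which bears one hydrogen and is double-bonded to C2. C2 bears a methyl group and is bonded to C4, which closes the ring. The step as drawn runs `C[C:2]1=[CH:7][C@H:1](c2ccccc2)[S:9](=O)(=O)[CH2:4]1>>C[C:2](/[CH:7]=[CH:1]/c1ccccc1)=[CH2:4].O=[S:9]=O`. The step drawn here, read from left to right, is a cheletropic loss of sulfur dioxide from a 3-sulfolene to a diene. Comparing the two sides, C1-S9 and C4-S9 break, and S9 leaves with both its oxygens as `O=S=O`. In the chain of four carbons that remains, the diene `[CH2:4]=[C:2](C)/[CH:7]=[CH:1]/c1ccccc1`, C1-C7 rises to a double bond, C2-C4 rises to a double bond and C7-C2 drops to a single bond. The phenyl group stays on C1 and the methyl group stays on C2. How high is the saddle point between these two sides, what energy separates them, and how far do both numbers differ from level to level? The saddle point and the minima on both sides were optimised at B3LYP-D3(BJ)/def2-SVP in the gas phase, and every other level here is a single point on those structures. Barriers are counted from the reactant at its lowest located minimum; unless something else is named they are given in electronic energy, in the gas phase, at B3LYP-D3(BJ)/def2-SVP. The calculation finds a barrier in electronic energy above the reactant at its lowest located minimum at B3LYP-D3(BJ)/def2-SVP in the gas phase that comes to 16.1 kcal/mol. The two sides are separated by a reaction energy in electronic energy between the separate, relaxed molecules of the two sides at B3LYP-D3(BJ)/def2-SVP in the gas phase that comes to 5.9 kcal/mol. The next two levels differ from the geometry's own in the basis set alone. The first of them yields a barrier in electronic energy above the reactant at its lowest located minimum at B3LYP-D3(BJ)/6-31G(d)//B3LYP-D3(BJ)/def2-SVP in the gas phase that comes to 17.8 kcal/mol. For the two sides it yields a reaction energy in electronic energy between the separate, relaxed molecules of the two sides at B3LYP-D3(BJ)/6-31G(d)//B3LYP-D3(BJ)/def2-SVP in the gas phase that comes to 9.2 kcal/mol. In electronic energy in the gas phase, the change from B3LYP-D3(BJ)/def2-SVP to B3LYP-D3(BJ)/6-31G(d)//B3LYP-D3(BJ)/def2-SVP raises the barrier, counted from the reactant at its lowest located minimum, by 1.7 kcal/mol. The second basis set brings a barrier in electronic energy above the reactant at its lowest located minimum at B3LYP-D3(BJ)/def2-TZVP//B3LYP-D3(BJ)/def2-SVP in the gas phase that comes to 19.8 kcal/mol. Its value for the two sides is a reaction energy in electronic energy between the separate, relaxed molecules of the two sides at B3LYP-D3(BJ)/def2-TZVP//B3LYP-D3(BJ)/def2-SVP in the gas phase that comes to 9.8 kcal/mol. In electronic energy in the gas phase, the change from B3LYP-D3(BJ)/def2-SVP to B3LYP-D3(BJ)/def2-TZVP//B3LYP-D3(BJ)/def2-SVP raises the barrier, counted from the reactant at its lowest located minimum, by 3.7 kcal/mol. One level remains, and it differs from the geometry's own in both functional and basis set. The saddle point there has a barrier in electronic energy above the reactant at its lowest located minimum at M06-2X/6-311+G(d,p)//B3LYP-D3(BJ)/def2-SVP in the gas phase that comes to 24.5 kcal/mol. The two sides stand apart by a reaction energy in electronic energy between the separate, relaxed molecules of the two sides at M06-2X/6-311+G(d,p)//B3LYP-D3(BJ)/def2-SVP in the gas phase that comes to 12.1 kcal/mol. In electronic energy in the gas phase, the change from B3LYP-D3(BJ)/def2-SVP to M06-2X/6-311+G(d,p)//B3LYP-D3(BJ)/def2-SVP raises the barrier, counted from the reactant at its lowest located minimum, by 8.3 kcal/mol.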